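The 4-methoxyphenyl member: `COc1ccc([C:9]2=[C:4](C)[CH2:8][S:7](=O)(=O)[CH2:5]2)cc1>>COc1ccc([C:9]([C:4](C)=[CH2:8])=[CH2:5])cc1.O=[S:7]=O`. The methoxycarbonyl member: `COC(=O)[C:9]1=[C:4](C)[CH2:8][S:7](=O)(=O)[CH2:5]1>>COC(=O)[C:9]([C:4](C)=[CH2:8])=[CH2:5].O=[S:7]=O`.

The pair shown is made of two reactions of a single class: from left to right as drawn, a cheletropic loss of sulfur dioxide from a 3-sulfolene to a diene each time.

Both members start from the same kind of ring and open it at the same two bonds. On the left-hand side of each stands one molecule, a five-membered ring made of S7, C5, C9, C4 and C8, with a double bond between C9 and C4, two oxygens on S7 and a methyl group on C4. On the right-hand side stand two molecules: sulfur dioxide, made up of S7 and its two oxygens, and an open-chain diene whose carbon backbone runs C8, C4, C9, C5. C8-S7 breaks and C5-S7 breaks, which leaves S7 with no bond to carbon. C8-C4 rises to a double bond, C9-C5 rises to a double bond, and C4-C9 drops to a single bond. No two atoms that are unbonded on the left-hand side are bonded on the right-hand side.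

The one group that is changed stands on C9. The 4-methoxyphenyl member has a 4-methoxyphenyl ring there, attached through a ring carbon; the methoxycarbonyl member has a methoxycarbonyl group, attached through its carbonyl carbon. On both sides of both reactions, this group stands directly on an atom whose bonds change: C9 is an end of C4-C9 and of C9-C5. On the left-hand side, C5 stands between C9 and S7. On the right-hand side, C9 is one of the two middle carbons of the diene.

The structures of reactants and products were optimised once, at B3LYP-D3(BJ)/def2-SVP, and both levels use them; which member has the lower, that is the more negative, reaction energy is said only for differences above 1.0 kcal/mol; neither the kind of energy nor the medium changes: each number is an electronic reaction energy in the gas phase; one definition serves both members: right-hand side less left-hand side, taken between the separate, relaxed molecules of the two sides. At B3LYP/def2-SVP the reaction energy of the 4-methoxyphenyl member is 4.5 kcal/mol and that of the methoxycarbonyl member 6.3 kcal/mol; the difference comes to 1.8 kcal/mol, and the lower value belongs to the 4-methoxyphenyl member. Taken at B3LYP-D3(BJ)/def2-SVP, the reaction energy is 11.0 kcal/mol in the 4-methoxyphenyl member's case and 12.8 kcal/mol in the methoxycarbonyl member's; the two differ by 1.8 kcal/mol, with the 4-methoxyphenyl member the lower. The difference, the methoxycarbonyl member's reaction energy less the 4-methoxyphenyl member's, is itself a reaction energy: that of a formal exchange, the methoxycarbonyl member's reaction run forwards and the 4-methoxyphenyl member's run backwards. From B3LYP/def2-SVP to B3LYP-D3(BJ)/def2-SVP, +6.5 kcal/mol is the shift of the 4-methoxyphenyl member's reaction energy and +6.5 kcal/mol that of the methoxycarbonyl member's; the difference is +1.8 kcal/mol both times: unchanged to the tenth. For 397 pairs from 293 reactions of the class, 0.3 kcal/mol is the median size of a difference's change, 7.8 kcal/mol that of a reaction energy's shift; in eight pairs out of ten the change is 0.9 kcal/mol or less; 300 pairs can be ranked at B3LYP/def2-SVP, and at B3LYP-D3(BJ)/def2-SVP the ranking is unchanged in 284, reversed in none and lost, as too close, in 16; this pair was itself counted. For one more pair from the class, take the difference as it stands at B3LYP/def2-SVP and use that value at B3LYP-D3(BJ)/def2-SVP: eight pairs out of ten stay within 0.9 kcal/mol; of the 300 ranked pairs the ranking survives in 284; one reaction energy alone shifts by 7.8 kcal/mol in the median, at least double the 0.3 kcal/mol of a difference; the 0.9 kcal/mol reflects how the differences scatter, not how accurate either level is. The rule holds exactly here: the difference is the same to the tenth at both settings; at B3LYP/def2-SVP as at B3LYP-D3(BJ)/def2-SVP, the lower reaction energy belongs to the 4-methoxyphenyl member.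

How often such an estimate holds was counted on some computed cases of the class; for further cases it may hold less often.

On the same geometries the more reliable ωB97M-V/def2-TZVP gives reaction energies of +19.9 kcal/mol for the 4-methoxyphenyl member and +21.9 kcal/mol for the methoxycarbonyl member.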